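`COC1C[O:8][CH2:4]1`

C4-H4a breaks, C4-H4b breaks and H4a-H4b forms in the step drawn as `COC1C[O:8][CH2:4]1>>CO[C@@H]1C[O+:8]=[C-:4]1.[H][H]`. In this step a hydrogen-hydrogen bond forms, two carbon-hydrogen bonds break and a carbon-oxygen single bond becomes a double bond; the steps of its class, steps that start from one molecule, taken from two public data sets and computed anew, all share this pattern of bonds between the same elements. The sorting looks at the changing bonds and at which of them share an atom, at nothing beyond in the molecule; the members hold up to 8 non-hydrogen atoms.

The reactant `COC1C[O:8][CH2:4]1` is an oxetane: a ring of three carbons and one oxygen, O8, with a methoxy group on the ring carbon that lies between the two methylene carbons. C4 is one of those methylene carbons. It is bonded to O8, to the methoxy-bearing carbon, and to H4a and H4b. O8 is bonded to C4 and to the other methylene carbon. H4a and H4b leave as the separate molecule `[H][H]`. At the saddle point C4, H4a and H4b form a three-membered ring, and O8 lies outside it. In the product `CO[C@H]1[C-:4]=[O+:8]C1`, C4 bears no hydrogen and is bonded to two ring atoms alone, O8 and the methoxy-bearing carbon. C4-O8 rises to a double bond, with a formal negative charge on C4 and a formal positive charge on O8.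

One level throughout, B3LYP-D3(BJ)/def2-SVP, gas phase, geometries and harmonic frequencies included; in this class one molecule passes through the saddle point; each barrier is taken from the minimum at the reactant end of the path. A barrier with zero-point energy is the electronic barrier plus the change in the energy that vibrations retain at absolute zero. This step's barrier: 88.3 kcal/mol in electronic energy, 81.9 kcal/mol with zero-point energy; the correction is -6.4 kcal/mol. 64 of this class's steps give a median correction of -6.6 kcal/mol; their middle four fifths span -7.0 kcal/mol to -6.3 kcal/mol; the step told here lies inside that range. To estimate a further step of this class, take 6.6 kcal/mol off its electronic barrier and expect to be within 0.4 kcal/mol, as for at least four in five counted steps. For this step the median correction gives 81.7 kcal/mol, the computed barrier 81.9 kcal/mol: a gap of 0.2 kcal/mol, inside the margin.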